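`C[C:5](C)=[S+:7][O-:2].CC(=O)N(C)C[C:6]#[CH:9]`

The ring of atoms in which the bonds change has five members, C5, S7, O2, C6 and C9, and the reaction as drawn is `C[C:5](C)=[S+:7][O-:2].CC(=O)N(C)C[C:6]#[CH:9]>>CC(=O)N(C)C[C:6]1=[CH:9][C:5](C)(C)[S:7][O:2]1`. Three of these atoms come from the first molecule, which is neutral overall and has separated formal charges. In it, C5 carries two methyl groups and is double-bonded to S7; S7 bears a formal positive charge and holds O2, which bears a formal negative charge. The other two atoms come from the second molecule, an alkyne with a triple bond between C6 and C9. C9 carries a hydrogen atom. C6 carries a methylene group, and the nitrogen on that methylene bears a methyl group and an acetyl group. Two bonds form between the molecules: C5-C9 forms between the carbon with the two methyl groups and the alkyne carbon with the hydrogen atom, and O2-C6 forms between the oxygen and the alkyne carbon with the methylene group. In the same step, C5-S7 drops to a single bond and C9-C6 drops to a double bond. New in the product is a five-membered ring, in which C5 is a saturated carbon and S7 and O2 carry no formal charge.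

35 reactions that we have computed ourselves make up a card (a summary in numbers, counted over reactions of one class) of this reaction's class: each is, as drawn, a 1,3-dipolar cycloaddition of a sulfine (a thiocarbonyl oxide) to an alkyne; all of them pair a thiocarbonyl S-oxide with a terminal alkyne; of each the card counts the path that bonds the substituted carbon of the alkyne to the oxygen end of the dipole. Electronic energies throughout, at ωB97M-V/def2-TZVP//B3LYP-D3(BJ)/def2-SVP in the gas phase; barriers are measured from the separated molecules. From 18.5 kcal/mol to 23.1 kcal/mol run the middle eight tenths of the card's barriers; the median of all is 20.0 kcal/mol. For a member left out, the estimate by the others' median lies 1.4 kcal/mol from its calculated barrier on the mean; it comes within two kcal/mol for 66% of the members. The estimate for this reaction is 19.9 kcal/mol: the median of the members beside it. Computed for this reaction itself, the barrier is 20.8 kcal/mol. Of the card's barriers eight in ten fill a range, and this one lies inside it. The estimate stands 0.9 kcal/mol too low, which is smaller than the 1.4 kcal/mol that the card errs by on the mean. At the saddle point, C5-C9 measures 2.11 Å to 2.25 Å in eight of ten of the card's reactions, 2.15 Å by the card's estimate and 2.17 Å in the calculation; O2-C6 measures 2.08 Å to 2.35 Å in eight of ten of the card's reactions, 2.26 Å by the card's estimate and 2.21 Å in the calculation.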